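Start with the ring of atoms in which the bonds change, and read it off the reaction as drawn: `COc1cccc([N:5]=[N+:1]=[N-:3])c1.O=C[CH:9]=[CH2:6]>>COc1cccc([N:5]2[N:1]=[N:3][C@@H:9](C=O)[CH2:6]2)c1`. Take the azide chain N5, N1, N3 and the two carbons C6 and C9 of the double bond. At the saddle point these reacting atoms form a ring of five atoms. The step drawn here, read from left to right, is a 1,3-dipolar cycloaddition of an azide to an alkene.

Which bonds change? Two bonds form, N5-C6 and N3-C9. C6-C9 drops to a single bond, and N5-N1 drops to a single bond as well. The formal charges on N1 and N3 are gone in the product. The aldehyde group stands on C9, and the aryl ring with its methoxy group stands on N5. The transition state is s-cis: the non-reacting carbonyl group on C9 has its oxygen on the same side of its bond to C9 as the double bond C6-C9.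

Where do the structures come from? The saddle point and the minima on both sides were optimised at B3LYP-D3(BJ)/def2-SVP, in gas phase. Every other level you meet here is a single point on those structures. Unless something else is named, an energy here is an electronic energy at B3LYP-D3(BJ)/def2-SVP in the gas phase and a barrier is counted from the separated molecules. So you have two open questions. How far does the barrier differ from level to level? And what happens to the energy between the two sides of the reaction?

Take the shifts one at a time, beginning with the dispersion term. What does it do at this saddle point? At B3LYP-D3(BJ)/def2-SVP, in electronic energy, the D3(BJ) dispersion term lowers the barrier, counted from the separated molecules, by 6.5 kcal/mol. Now keep the structures and take the next single point. From B3LYP-D3(BJ)/def2-SVP to B3LYP/6-31G(d)//B3LYP-D3(BJ)/def2-SVP the barrier, counted from the separated molecules, rises by 5.6 kcal/mol; both barriers are in electronic energy in the gas phase. Two further single points remain, each with another functional. From B3LYP-D3(BJ)/def2-SVP to PBE0-D3(BJ)/def2-TZVP//B3LYP-D3(BJ)/def2-SVP the barrier, counted from the separated molecules, rises by 2.9 kcal/mol; both barriers are in electronic energy in the gas phase. And the remaining one? From B3LYP-D3(BJ)/def2-SVP to ωB97X-D/def2-SVP//B3LYP-D3(BJ)/def2-SVP the barrier, counted from the separated molecules, rises by 3.6 kcal/mol; both barriers are in electronic energy in the gas phase.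

How high is the barrier itself at each level? Your starting point in the calculation is a barrier of 10.8 kcal/mol at B3LYP-D3(BJ)/def2-SVP in the gas phase, in electronic energy, above the separated molecules. Next comes a barrier of 17.3 kcal/mol at B3LYP/def2-SVP//B3LYP-D3(BJ)/def2-SVP in the gas phase, in electronic energy, above the separated molecules. The following single point yields a barrier of 16.4 kcal/mol at B3LYP/6-31G(d)//B3LYP-D3(BJ)/def2-SVP in the gas phase, in electronic energy, above the separated molecules. After that you find a barrier of 13.7 kcal/mol at PBE0-D3(BJ)/def2-TZVP//B3LYP-D3(BJ)/def2-SVP in the gas phase, in electronic energy, above the separated molecules. The remaining single point gives a barrier of 14.4 kcal/mol at ωB97X-D/def2-SVP//B3LYP-D3(BJ)/def2-SVP in the gas phase, in electronic energy, above the separated molecules.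

Now compare the two ends of the step, in the same sequence of levels. The computed starting value is a reaction energy of -25.8 kcal/mol at B3LYP-D3(BJ)/def2-SVP in the gas phase, in electronic energy, between the separate, relaxed molecules of the two sides. Next you have a reaction energy of -19.8 kcal/mol at B3LYP/def2-SVP//B3LYP-D3(BJ)/def2-SVP in the gas phase, in electronic energy, between the separate, relaxed molecules of the two sides. Then comes a reaction energy of -20.9 kcal/mol at B3LYP/6-31G(d)//B3LYP-D3(BJ)/def2-SVP in the gas phase, in electronic energy, between the separate, relaxed molecules of the two sides. The following single point yields a reaction energy of -28.8 kcal/mol at PBE0-D3(BJ)/def2-TZVP//B3LYP-D3(BJ)/def2-SVP in the gas phase, in electronic energy, between the separate, relaxed molecules of the two sides. And the remaining one? It gives a reaction energy of -32.8 kcal/mol at ωB97X-D/def2-SVP//B3LYP-D3(BJ)/def2-SVP in the gas phase, in electronic energy, between the separate, relaxed molecules of the two sides.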